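`CS[C:1]([O:2][CH2:8][C:3](C(C)(C)C)=[CH2:5])=[S:7]`

How high is the barrier of this step, and what exactly does that number count?

Good question, and we can start from the drawing alone. C1 carries the methylthio group, a double bond to S7 and a single bond to O2. O2 is joined to the methylene carbon C8, and C8 is joined to C3. C3 carries the tert-butyl group and a double bond to the terminal methylene carbon C5.

Written out with those labels, the step is `CS[C:1]([O:2][CH2:8][C:3](C(C)(C)C)=[CH2:5])=[S:7]>>CS[C:1](=[O:2])[S:7][CH2:5][C:3](C(C)(C)C)=[CH2:8]`.

As drawn, from left to right, this step is a concerted [3,3] rearrangement of an O-allylic thiono compound to the S-allylic thiolo compound.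

Compare the two sides. S7-C5 forms and O2-C8 breaks. C1-O2 rises to a double bond and S7-C1 drops to a single bond. C8-C3 rises to a double bond and C3-C5 drops to a single bond. At the saddle point the six atoms S7, C1, O2, C8, C3 and C5 form a ring, and its shape is a boat: they lie roughly as in the boat form of cyclohexane, not as in its chair form.

What would one expect before any calculation? The forecaster reasoned that the carbonyl would be a far stronger pi bond than the thiocarbonyl. From that exchange of bonds the reaction should run clearly downhill. The forecaster judged that the tert-butyl group on C3 would change the energy balance only slightly. The forecaster argued that the alkene would keep the same substitution pattern. It expected the methylthio group on C1 to add a little extra stabilisation. For the climb, the forecaster reasoned that the long carbon-sulfur bonds would keep the barrier accessible. It expected the boat arrangement to add some cost through eclipsing.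

Now for your number, which needs a convention first. The level is ωB97M-V/def2-TZVP//B3LYP-D3(BJ)/def2-SVP in the gas phase and the energies are given in electronic energy, unless something else is named; a barrier is counted from the reactant at its lowest located minimum.

The calculation arrives at a barrier in electronic energy above the reactant at its lowest located minimum at ωB97M-V/def2-TZVP//B3LYP-D3(BJ)/def2-SVP in the gas phase that comes to 30.5 kcal/mol.

The blind forecast of 28.0 kcal/mol for the barrier in electronic energy above the reactant at its lowest located minimum at ωB97M-V/def2-TZVP//B3LYP-D3(BJ)/def2-SVP in the gas phase lies 2.5 kcal/mol under the calculated value.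

That is one number for one saddle point, so let us keep the geometries and change the method. On the geometries optimised at B3LYP-D3(BJ)/def2-SVP, the saddle point's and those of the minima on both sides, the barrier in electronic energy above the reactant at its lowest located minimum in the gas phase comes to 24.9 kcal/mol at B3LYP-D3(BJ)/def2-SVP, 24.0 kcal/mol at B3LYP-D3(BJ)/6-31G(d), 32.5 kcal/mol at M06-2X/6-31G(d), 31.4 kcal/mol at ωB97X-D/def2-SVP and 30.5 kcal/mol at ωB97M-V/def2-TZVP.

Each of these can be set against the level of the geometries. To begin, in electronic energy in the gas phase, the change from B3LYP-D3(BJ)/def2-SVP to B3LYP-D3(BJ)/6-31G(d)//B3LYP-D3(BJ)/def2-SVP moves the barrier, counted from the reactant at its lowest located minimum, by 0.9 kcal/mol, which counts as about the same.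

Then, in electronic energy in the gas phase, the change from B3LYP-D3(BJ)/def2-SVP to M06-2X/6-31G(d)//B3LYP-D3(BJ)/def2-SVP raises the barrier, counted from the reactant at its lowest located minimum, by 7.6 kcal/mol.

Finally for the methods, in electronic energy in the gas phase, the change from B3LYP-D3(BJ)/def2-SVP to ωB97X-D/def2-SVP//B3LYP-D3(BJ)/def2-SVP raises the barrier, counted from the reactant at its lowest located minimum, by 6.5 kcal/mol.

The medium is the last thing we can vary. Here, going from the gas phase to a conductor-like polarizable continuum model of toluene at B3LYP-D3(BJ)/def2-SVP, in electronic energy, lowers the barrier, counted from the reactant at its lowest located minimum, by 1.1 kcal/mol.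

With the other model of that solvent, going from the gas phase to the SMD (solvation model based on density) continuum model of toluene at B3LYP-D3(BJ)/def2-SVP, in electronic energy, lowers the barrier, counted from the reactant at its lowest located minimum, by 1.2 kcal/mol.

Now the second solvent: going from the gas phase to a conductor-like polarizable continuum model of acetonitrile at B3LYP-D3(BJ)/def2-SVP, in electronic energy, lowers the barrier, counted from the reactant at its lowest located minimum, by 1.9 kcal/mol.

And with its other model, going from the gas phase to the SMD (solvation model based on density) continuum model of acetonitrile at B3LYP-D3(BJ)/def2-SVP, in electronic energy, lowers the barrier, counted from the reactant at its lowest located minimum, by 2.2 kcal/mol.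

So where does the step lead?

The path ends with a -11.1 kcal/mol reaction energy in electronic energy between the minima at the two ends of the path at ωB97M-V/def2-TZVP//B3LYP-D3(BJ)/def2-SVP in the gas phase.

The calculation also has a -9.6 kcal/mol reaction energy in electronic energy between the minima at the two ends of the path at B3LYP-D3(BJ)/def2-SVP in the gas phase.

It adds a -13.0 kcal/mol reaction energy in electronic energy between the separate, relaxed molecules of the two sides at ωB97M-V/def2-TZVP//B3LYP-D3(BJ)/def2-SVP in the gas phase.

The blind forecast of -17.0 kcal/mol for the reaction energy in electronic energy between the separate, relaxed molecules of the two sides at ωB97M-V/def2-TZVP//B3LYP-D3(BJ)/def2-SVP in the gas phase lies 4.0 kcal/mol under the calculated value.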